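The bonds to be made and broken are read off the labelled reaction `O=c1o[cH:6][cH:1][cH:2][c:4]1C(F)(F)F.FC(F)[C:7]#[CH:8]>>O=C1O[C@H:6]2[CH:1]=[CH:2][C@:4]1(C(F)(F)F)[CH:8]=[C:7]2C(F)F`. As drawn, from left to right, this step is a Diels-Alder reaction of a 2-pyrone with an alkyne. Two bonds form, C4-C8 and C6-C7, and no atom pair bonded on the left side stands apart on the right. The pyrone, `O=c1o[cH:6][cH:1][cH:2][c:4]1C(F)(F)F`, is a six-membered ring of five carbons and one oxygen, with a carbonyl group on the carbon next to that oxygen. C6 is the ring carbon on the other side of the oxygen and carries one hydrogen; C4 is bonded to the carbonyl carbon and carries the trifluoromethyl group. C1 and C2 link C6 to C4, each with one hydrogen. The alkyne, `[CH:8]#[C:7]C(F)F`, has a hydrogen on its terminal carbon C8 and a difluoromethyl group on C7. Written with localised double bonds, the pyrone has them at C1-C6 and C4-C2; in the product these two drop to single bonds, and C2-C1 rises to a double bond. C8-C7, triple in the alkyne, is double in the product. The product, `O=C1O[C@H:6]2[CH:1]=[CH:2][C@:4]1(C(F)(F)F)[CH:8]=[C:7]2C(F)F`, is bicyclic: C4 and C6 are joined by three bridges of two atoms each, namely C2 and C1, C8 and C7, and the carbonyl carbon with the ring oxygen. C4 now has four carbon neighbours, one of them the carbon of the trifluoromethyl group, and C6 has an oxygen, two carbons and a hydrogen. Reaction energies are differences between the separate, relaxed molecules of the two sides; one set of geometries, optimised at B3LYP-D3(BJ)/def2-SVP, serves both levels; all energies are electronic energies in the gas phase. For this step the calculation gives a reaction energy of -42.7 kcal/mol at B3LYP-D3(BJ)/def2-SVP and of -44.7 kcal/mol at ωB97M-V/def2-TZVP: the reaction energy shifts by -2.0 kcal/mol. For this class (389 counted steps), shifts run from -3.2 kcal/mol to -1.2 kcal/mol in eight cases of ten, with a median of -2.1 kcal/mol; this step, one of those counted, lies inside that span. As to a further step of the class, the class's rule gives that step's reaction energy at ωB97M-V/def2-TZVP as the one at B3LYP-D3(BJ)/def2-SVP less 2.1 kcal/mol; 1.1 kcal/mol is the margin, that span's farthest reach from its median; it is the shift's spread that the margin measures: how near either level comes to the true value is another matter. On this step: -42.7 kcal/mol less 2.1 kcal/mol gives -44.8 kcal/mol; the calculation at ωB97M-V/def2-TZVP has -44.7 kcal/mol; the two values lie 0.1 kcal/mol apart, inside the margin.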